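The forecaster's first thought on seeing the structures was that a formyl group would shift from carbon to nitrogen. Put the two drawings side by side and you can check the bookkeeping yourself. The reactant is `[H]/[N:3]=[C:5](/O)[CH:6](N)[CH:1]=O` and the product is `N/[CH:6]=[C:5](\O)[NH:3][CH:1]=O`. C1 is the aldehyde carbon. In the reactant it is bonded to C6, the carbon that also bears the amino group. In the product it is bonded to N3. So C6-C1 breaks and C1-N3 forms. C5, which bears the hydroxyl group, stands between C6 and N3 in both drawings. C5-N3 drops to a single bond, and C6-C5 rises to a double bond.

What would the saddle point look like? The forecaster pictured C1 bridging C6 and N3 in a tight ring. It reasoned that a carbonyl carbon should migrate more readily than an alkyl carbon would. The forecaster argued that such a carbon could take up electron density from the nitrogen while it would still hold on to C6. It also thought that the amino group would feed C6 and that the hydroxyl group would steady C5. Even so, the forecaster judged that a tight ring with no help from any surroundings should be costly, and it expected a demanding barrier. And where would the transition state stand between the two sides? The forecaster held that reactant and product should be alike in stability, so it expected the two partial bonds to be stretched to much the same degree. A central transition state was therefore the guess.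

Now to the calculation, geometry first. The reacting atoms C1, C6, C5 and N3 form a ring of four atoms at the saddle point. In that ring the calculation gives C1-N3 at 1.96 Å and C6-C1 at 2.12 Å at the transition state. How much bonding is left in each? A word on definitions: bond orders are Wiberg bond orders in the IAO basis and charges are IAO charges, at B3LYP-D3(BJ)/def2-SVP on the data set's geometries. By that count the calculation gives C1-N3 with a bond order of 0.42 at the transition state and C6-C1 with a bond order of 0.32. The two ring bonds at C5 come out as C6-C5 with a bond order of 1.23 and C5-N3 with a bond order of 1.21. On how far each has come: C1-N3 has made 36% of its change in bond order, and C6-C1 has made 68% of its change in bond order. The calculation also finds that on average the two forming and breaking bonds stand at 52% of their change in bond order.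

How high is the climb? You need the convention before any energy: barriers are counted from the reactant as the data set optimised it on its own; unless something else is named they are given in electronic energy, in the gas phase, at B3LYP-D3/TZVP. The energies are the RGD1 data set's own, at B3LYP-D3/TZVP; the set assigned the saddle point to this reaction with a trained classifier and reports no path followed from it at a DFT level; bond orders and charges are ours, at B3LYP-D3(BJ)/def2-SVP on the data set's geometries. The calculation gives a 55.4 kcal/mol barrier in electronic energy at B3LYP-D3/TZVP in the gas phase (above the reactant as the data set optimised it on its own). Between the two sides it gives a reaction energy of -2.7 kcal/mol in electronic energy at B3LYP-D3/TZVP in the gas phase (between the molecules of the two sides, each as the data set optimised it on its own). For the way back it gives a 58.1 kcal/mol reverse barrier in electronic energy at B3LYP-D3/TZVP in the gas phase (above the product as the data set optimised it on its own).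

Now take the guesses one at a time. On the forming bond: the blind forecast of 1.95 Å for C1-N3 at the transition state came out 0.01 Å too short, which counts as a hit. On the breaking bond: the forecast of 2.00 Å for C6-C1 came out 0.12 Å too short, which counts as a hit. On the character of the saddle point: the blind forecast that the transition state would be central holds: this is a central transition state. On the height: the blind forecast of 42.0 kcal/mol for the barrier in electronic energy at B3LYP-D3/TZVP in the gas phase (above the reactant as the data set optimised it on its own) came out 13.4 kcal/mol too low.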